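A: Start at the reactant end of the path, with the reaction as drawn: `CO[C:2](=O)[C@:9]1(C)[CH:3]=[CH:4][C:6](c2cccnc2)=[CH:5]1>>CO[C:2](=O)[C@H:3]1[C:9](C)=[CH:5][C:6](c2cccnc2)=[CH:4]1`. The ring holds five carbons, in the order C9, C3, C4, C6, C5. C9 carries the methyl group and, through the carbonyl carbon C2, the ester group, and it has no hydrogen. C6 carries the pyridine ring. C3-C4 and C6-C5 are the double bonds of the ring on the left side.

B: Now the right side of the arrow.

A: There C2 sits on C3, which keeps one hydrogen, and C9 carries the methyl group alone. The ring double bonds are now C9-C5 and C4-C6.

B: Then C2-C3 forms and C2-C9 breaks.

A: In the same step, C3-C4 drops to a single bond, C6-C5 drops to a single bond, C9-C5 rises to a double bond and C4-C6 rises to a double bond. The pyridine ring and the methoxy group of the ester stand on the same atoms on both sides.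

B: Name it.

A: The step drawn here, read from left to right, is a [1,5]-sigmatropic shift of an acyl group around a cyclopentadiene ring.

B: Give me the conventions for the numbers.

A: The level is B3LYP-D3(BJ)/def2-SVP in the gas phase and the energies are given in electronic energy, unless something else is named; a barrier is counted from the minimum at the reactant end of the path. By bond order is meant the Wiberg bond order in the IAO basis.

B: Take C2, the atom that travels. Where does it stand against C3 and C9 near the reactant end?

A: 1% into the stretch of the path in which the bonds change, the electronic energy at B3LYP-D3(BJ)/def2-SVP in the gas phase stands at 6.7 kcal/mol above the minimum at the reactant end of the path; C2-C3 is 2.27 Å long (bond order 0.05), C2-C9 is 1.56 Å long (0.87).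

B: How high is the top of the path?

A: The climb comes out as a 28.1 kcal/mol barrier in electronic energy above the minimum at the reactant end of the path at B3LYP-D3(BJ)/def2-SVP in the gas phase. Beside it stands a 30.6 kcal/mol barrier in electronic energy above the minimum at the reactant end of the path at ωB97M-V/def2-TZVP//B3LYP-D3(BJ)/def2-SVP in the gas phase.

B: Where does the transition state lie?

A: The transition state lies at 52% of the stretch of the path in which the bonds change.

B: What do C2-C3 and C2-C9 show at that place?

A: 52% into the stretch of the path in which the bonds change, the electronic energy at B3LYP-D3(BJ)/def2-SVP in the gas phase stands at 28.1 kcal/mol above the minimum at the reactant end of the path; C2-C3 is 1.90 Å long (bond order 0.42), C2-C9 is 1.91 Å long (0.42).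

B: How far have the bond changes come there?

A: Judged by how far the bond changes have come at the transition state, 49% on average (under 40% early, over 60% late), the transition state is central; the per cent of the stretch says where it lies on the way, which is another measure. The path runs in one stage.

B: Back to C2. Where does it stand against C3 and C9 at the other side of the stretch?

A: 98% into the stretch of the path in which the bonds change, the electronic energy at B3LYP-D3(BJ)/def2-SVP in the gas phase stands at 5.3 kcal/mol above the minimum at the reactant end of the path; C2-C3 is 1.56 Å long (bond order 0.88), C2-C9 is 2.27 Å long (0.05). At 98% of that stretch the path is not yet at its end: the energy there lies 9.1 kcal/mol above the minimum at the product end of the path. The calculation arrives at a reaction energy in electronic energy between the minima at the two ends of the path at B3LYP-D3(BJ)/def2-SVP in the gas phase that comes to -3.8 kcal/mol.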